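`Clc1ccc([C:4]#[N+:8][S-:3])cc1.c1coc([C:1]#[CH:5])c1`

In all four members the alkyne `[CH:5]#[C:1]c1ccco1` brings a furyl ring on its internal carbon C1 and a single hydrogen on its terminal carbon C5. Its partner is a carbon-nitrogen-sulfur chain, with C4 triply bonded to N8 and a formal negative charge on S3. The drawing for the 4-chlorophenyl member is `Clc1ccc([C:4]#[N+:8][S-:3])cc1.c1coc([C:1]#[CH:5])c1>>Clc1ccc(-[c:4]2[n:8][s:3][cH:5][c:1]2-c2ccco2)cc1`. Two bonds form, C4-C1 and S3-C5, in every member. The product `Clc1ccc(-c2nscc2-c2ccco2)cc1` holds a five-membered isothiazole ring.

Only the group on C4 differs. The 4-chlorophenyl member `[S-:3][N+:8]#[C:4]c1ccc(Cl)cc1` has its chlorine para to C4. The (methoxycarbonyl)methyl member `COC(=O)C[C:4]#[N+:8][S-:3]` has a methylene carbon on C4, with the ester group beyond it. The phenyl member `[S-:3][N+:8]#[C:4]c1ccccc1` has a bare ring, and the 2-fluorophenyl member `Fc1ccccc1[C:4]#[N+:8][S-:3]` has fluorine on the ring carbon next to the one bonded to C4. Three members thus carry an aryl ring directly on C4, and the fourth carries none.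

The forecaster reasoned that the furyl group would make the alkyne a fairly good donor. Anything that made the chain a better acceptor or easier to bend should then lower the barrier. The forecaster reasoned that an aryl ring would stabilise the linear chain through conjugation. Part of that stabilisation would have to be given up as the chain bent at C4. The (methoxycarbonyl)methyl member would pay no such price, and its ester group should pull electron density inductively. The forecaster reasoned that this member would have the lowest barrier. Phenyl was expected to have the highest barrier, as the most electron-releasing and most fully conjugated of the aryl groups. The para chlorine should withdraw inductively and give an advantage over phenyl. The ortho fluorine should withdraw more strongly from its place near C4. The forecaster mistakenly thought that it should also twist the ring slightly out of plane and so weaken the conjugation, but the linear chain has no plane for the ring to twist out of. The forecaster judged that the 2-fluorophenyl member would lie below the 4-chlorophenyl member.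

Energies enter at this point, and the level is ωB97M-V/def2-TZVP//B3LYP-D3(BJ)/def2-SVP in the gas phase, the energies are given in electronic energy and a barrier is counted from the separated molecules, unless something else is named. The blind forecast that the barriers would rise in the order the (methoxycarbonyl)methyl member, the 2-fluorophenyl member, the 4-chlorophenyl member and the phenyl member holds as far as the calculation tells them apart: in rising order of the barrier in electronic energy above the separated molecules at ωB97M-V/def2-TZVP//B3LYP-D3(BJ)/def2-SVP in the gas phase: the (methoxycarbonyl)methyl member, 6.8 kcal/mol; the 4-chlorophenyl member, 8.8 kcal/mol, and the 2-fluorophenyl member, 8.9 kcal/mol, and the phenyl member, 9.5 kcal/mol, about the same. The spread of these barriers comes to a range of 2.7 kcal/mol between the lowest and the highest value of the barrier in electronic energy above the separated molecules at ωB97M-V/def2-TZVP//B3LYP-D3(BJ)/def2-SVP in the gas phase in the series. A second spread stands beside it, a range of 4.2 kcal/mol between the lowest and the highest value of the barrier in electronic energy above the separated molecules at B3LYP-D3(BJ)/def2-SVP in the gas phase in the series.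

The energy of the whole step is the next quantity to ask about. The calculation assigns a reaction energy of -87.4 kcal/mol in electronic energy between the separate, relaxed molecules of the two sides at ωB97M-V/def2-TZVP//B3LYP-D3(BJ)/def2-SVP in the gas phase for the 4-chlorophenyl member. Beside it stands a reaction energy of -91.4 kcal/mol in electronic energy between the separate, relaxed molecules of the two sides at ωB97M-V/def2-TZVP//B3LYP-D3(BJ)/def2-SVP in the gas phase for the (methoxycarbonyl)methyl member. Then comes a reaction energy of -86.4 kcal/mol in electronic energy between the separate, relaxed molecules of the two sides at ωB97M-V/def2-TZVP//B3LYP-D3(BJ)/def2-SVP in the gas phase for the phenyl member. The remaining value is a reaction energy of -87.9 kcal/mol in electronic energy between the separate, relaxed molecules of the two sides at ωB97M-V/def2-TZVP//B3LYP-D3(BJ)/def2-SVP in the gas phase for the 2-fluorophenyl member.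

How far have the new bonds come at the saddle point? For what follows, by bond order is meant the Wiberg bond order in the IAO basis, by charge the IAO charge, at B3LYP-D3(BJ)/def2-SVP. In the calculation, the transition state is early in all four members. C4-C1 has made 18% of its change in bond order at the transition state of the 4-chlorophenyl member, and S3-C5 has made 25% of its change in bond order. C4-C1 has made 17% of its change in bond order at the transition state of the (methoxycarbonyl)methyl member, and S3-C5 has made 22% of its change in bond order. C4-C1 has made 18% of its change in bond order at the transition state of the phenyl member, and S3-C5 has made 25% of its change in bond order. C4-C1 has made 18% of its change in bond order at the transition state of the 2-fluorophenyl member, and S3-C5 has made 25% of its change in bond order.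

A further measure is the distance across one of these bonds. In rising order of the length of S3-C5 at the transition state: the 4-chlorophenyl member, 2.53 Å, and the 2-fluorophenyl member, 2.54 Å, and the phenyl member, 2.54 Å, about the same; the (methoxycarbonyl)methyl member, 2.61 Å.

The charge on S3 comes next. The calculation finds S3 with a charge of 0.07 e at the transition state of the 4-chlorophenyl member and S3 with a charge of 0.05 e at the transition state of the (methoxycarbonyl)methyl member. Beside these stand S3 with a charge of 0.07 e at the transition state of the phenyl member and S3 with a charge of 0.08 e at the transition state of the 2-fluorophenyl member.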